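Question: what does "the barrier" mean for the addition of `[CH:5]#[N+:3][O-:1]` to `CC(=O)O[C:2]1=[CH:4]CCCC1`, and how does its value depend on how it is quoted?

Read the structures as drawn. C5 carries one hydrogen and is joined to N3, which bears a formal positive charge; O1 bears the negative one. In the other molecule C2 carries the acetoxy group and sits in a six-membered ring next to C4, which carries one hydrogen. C5-C4 forms and O1-C2 forms, giving `CC(=O)O[C@@:2]12CCCC[C@@H:4]1[CH:5]=[N:3][O:1]2`. C4-C2 drops to a single bond, and C5-N3 drops from a triple to a double bond. At the transition state the reacting atoms form a ring of five atoms.

The forecaster reasoned that making C2 a carbon without hydrogen, bound to two oxygen atoms, would cost energy on the way up. It thought that a trisubstituted ring alkene should react less readily than a terminal one. The forecaster expected the acetoxy oxygen to compensate in part by narrowing the frontier orbital gap. For the reaction energy the forecaster argued that two sigma bonds would replace two pi bonds, and it judged the cost of the fused ring and of the lost conjugation to be minor beside that.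

The convention comes next: unless something else is named, an energy here is an electronic energy at ωB97M-V/def2-TZVP on geometries from B3LYP-D3(BJ)/def2-SVP in the gas phase, and a barrier is counted from the separated molecules. For the climb to the saddle point the calculation gives a barrier in electronic energy above the separated molecules at ωB97M-V/def2-TZVP//B3LYP-D3(BJ)/def2-SVP in the gas phase that comes to 16.9 kcal/mol. The blind forecast of 14.0 kcal/mol for the barrier in electronic energy above the separated molecules at ωB97M-V/def2-TZVP//B3LYP-D3(BJ)/def2-SVP in the gas phase was 2.9 kcal/mol too low. On the energy of the product side, the blind forecast of -40.0 kcal/mol for the reaction energy in electronic energy between the separate, relaxed molecules of the two sides at ωB97M-V/def2-TZVP//B3LYP-D3(BJ)/def2-SVP in the gas phase was 14.1 kcal/mol too high.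

Now the kind of energy. Going from electronic energy to electronic energy with zero-point energy at B3LYP-D3(BJ)/def2-SVP in the gas phase raises the barrier, counted from the separated molecules, by 1.3 kcal/mol. Going from electronic energy to enthalpy at B3LYP-D3(BJ)/def2-SVP in the gas phase moves the barrier, counted from the separated molecules, by 0.4 kcal/mol, which counts as about the same. Then the free energy: going from electronic energy to free energy (harmonic, 1 atm) at B3LYP-D3(BJ)/def2-SVP in the gas phase raises the barrier, counted from the separated molecules, by 12.5 kcal/mol. The treatment after Grimme lets the entropy of each vibration lie between that of a harmonic oscillator and that of a free rotor, the closer to the rotor the softer the vibration, while zero-point energy and enthalpy stay harmonic. With it the saddle point has a barrier in free energy (low modes after Grimme, 1 atm) above the separated molecules at ωB97M-V/def2-TZVP//B3LYP-D3(BJ)/def2-SVP in the gas phase that comes to 29.8 kcal/mol. At the other standard state one finds a barrier in free energy (low modes after Grimme, 1 M) above the separated molecules at ωB97M-V/def2-TZVP//B3LYP-D3(BJ)/def2-SVP in the gas phase that comes to 27.9 kcal/mol.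

Next the level of theory: on the geometries optimised at B3LYP-D3(BJ)/def2-SVP, the saddle point's and those of the minima on both sides, the barrier in electronic energy above the separated molecules in the gas phase comes to 11.4 kcal/mol at B3LYP-D3(BJ)/def2-SVP, 17.2 kcal/mol at B3LYP/6-31G(d), 9.9 kcal/mol at B3LYP-D3(BJ)/6-31G(d), 19.2 kcal/mol at M06-2X/def2-TZVP and 16.9 kcal/mol at ωB97M-V/def2-TZVP. Against the level of the geometry, in electronic energy in the gas phase, the change from B3LYP-D3(BJ)/def2-SVP to M06-2X/def2-TZVP//B3LYP-D3(BJ)/def2-SVP raises the barrier, counted from the separated molecules, by 7.8 kcal/mol.

Finally the medium. Going from the gas phase to the SMD (solvation model based on density) continuum model of toluene at B3LYP-D3(BJ)/def2-SVP, in electronic energy, raises the barrier, counted from the separated molecules, by 1.6 kcal/mol. Going from the gas phase to the SMD (solvation model based on density) continuum model of acetonitrile at B3LYP-D3(BJ)/def2-SVP, in electronic energy, raises the barrier, counted from the separated molecules, by 2.0 kcal/mol.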